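`c1ccc([C:9]2=[N:7][C@@H:5](C3CC3)[CH2:1]2)cc1`

At the reactant end of the path the molecule is still a closed ring, and it can be read like any other drawing. The starting material holds a four-membered ring with one double bond in it. Going round that ring, C9 is double-bonded to N7, N7 is joined to C5, C5 to C1, and C1 back to C9. C9 carries the phenyl group, C5 carries a hydrogen and the cyclopropyl group, and C1 is a plain methylene. The stereocentre is C5. The reaction as drawn is `c1ccc([C:9]2=[N:7][C@@H:5](C3CC3)[CH2:1]2)cc1>>c1ccc([C:9](/[N:7]=[CH:5]/C2CC2)=[CH2:1])cc1`. As drawn, from left to right, this step is a four-electron ring opening of a 1-azetine.

Reading across the arrow, C1-C5 breaks, and no other bond is lost. C1-C9 rises to a double bond. N7-C5 rises to a double bond. C9-N7 drops to a single bond. What stands on the right is an open chain: C1 is now a terminal methylene on C9, N7 links C9 and C5, and the stereocentre at C5 is gone. The phenyl group stays on C9 and the cyclopropyl group stays on C5. Three things stay open, and the drawing settles none of them: where the pass lies along the path, how high it is, and how the break of C1-C5 runs.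

Two conventions for what comes next. By bond order is meant the Wiberg bond order in the IAO basis, by charge the IAO charge. Barriers are counted from the minimum at the reactant end of the path; unless something else is named they are given in electronic energy, in the gas phase, at B3LYP-D3(BJ)/def2-SVP.

The atoms to watch are C1 and C5, the pair that has to come apart. Take the ring bond C1-C5: 5% into the stretch of the path in which the bonds change, the electronic energy at B3LYP-D3(BJ)/def2-SVP in the gas phase stands at 15.4 kcal/mol above the minimum at the reactant end of the path; C1-C5 is 1.76 Å long (bond order 0.91).

Where does the transition state lie? The transition state lies at 38% of the stretch of the path in which the bonds change. Is that point early, central or late? Judged by how far the bond changes have come, the transition state is central. How high is the pass? The calculation gives a barrier in electronic energy above the minimum at the reactant end of the path at B3LYP-D3(BJ)/def2-SVP in the gas phase that comes to 30.0 kcal/mol. Beside it stands a barrier in electronic energy above the minimum at the reactant end of the path at ωB97M-V/def2-TZVP//B3LYP-D3(BJ)/def2-SVP in the gas phase that comes to 33.0 kcal/mol.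

How far along the stretch does the break of C1-C5 reach its midpoint? C1-C5 is half changed at 41% of the stretch of the path in which the bonds change. In how many stages do the bonds change? Along the path the bonds change in one stage.

Turn once more to C1 and C5, now well apart in the open chain's direction. For the same pair of atoms, 98% into the stretch of the path in which the bonds change, the electronic energy at B3LYP-D3(BJ)/def2-SVP in the gas phase stands at 9.4 kcal/mol above the minimum at the reactant end of the path; C1-C5 is 2.57 Å long (bond order 0.11). Even so, at 98% of that stretch the path is not yet at its end: the energy there lies 15.7 kcal/mol above the minimum at the product end of the path. The step as a whole carries a reaction energy of -6.3 kcal/mol in electronic energy between the minima at the two ends of the path at B3LYP-D3(BJ)/def2-SVP in the gas phase.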